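The ring of atoms in which the bonds change can be read from `CC[C:6](C)=[N+:5]=[N-:7].C[CH:8]=[CH2:4]>>CC[C@:6]1(C)[N:5]=[N:7][C@@H:8](C)[CH2:4]1`: it runs C6, N5, N7, C8, C4 and closes back on C6. The step drawn here, read from left to right, is a 1,3-dipolar cycloaddition of a diazo compound to an alkene. On the left stands `CC[C:6](C)=[N+:5]=[N-:7]`, a diazo compound whose carbon C6 carries a methyl and an ethyl group, with a positive formal charge on the central nitrogen N5 and a negative one on the terminal nitrogen N7. Its partner, `[CH2:4]=[CH:8]C`, is propene: C8 bears the methyl group, and C4 is the methylene end of the double bond. On the right stands one molecule, `CC[C@@:6]1(C)[CH2:4][C@H:8](C)[N:7]=[N:5]1`, a pyrazoline with no formal charges and a double bond between N5 and N7. Two bonds are new there: C6-C4 joins the diazo carbon to the methylene end, and N7-C8 joins the terminal nitrogen to the methyl-bearing carbon. C6-N5 drops to a single bond, and C4-C8 drops to a single bond. C6 and C8 are stereocentres in the product as drawn, each with a defined configuration. Everything here is at B3LYP-D3(BJ)/def2-SVP in the gas phase, the geometries and harmonic frequencies too; in this class two molecules become one; the two reaction energies told here are taken between the separate, relaxed molecules of the two sides, as the product side's energy less the reactant side's; each species counts as an ideal gas at 1 atm, 298.15 K. This step's reaction energy: -37.6 kcal/mol in electronic energy, -18.4 kcal/mol in free energy; the correction is +19.2 kcal/mol. Two molecules end as one, so free motion has turned into vibration: the entropy term alone comes to +15.8 kcal/mol; zero-point energy and thermal enthalpy make up the other +3.4 kcal/mol of the correction. Class aside, over 22,021 computed steps in which two molecules become one, none larger than 28 non-hydrogen atoms, the median correction is +18.1 kcal/mol, four in five from +16.1 kcal/mol to +19.7 kcal/mol; for a step whose class is not counted, that gives: electronic reaction energy plus 18.1 kcal/mol, margin 2.0 kcal/mol. The margin is too narrow for some kinds of joining, though, whose correction is only about 15 kcal/mol. Among 719 counted steps of this class the median correction is +18.4 kcal/mol; +17.2 kcal/mol to +19.5 kcal/mol holds four in five; this step's own correction lies inside that range. On a further step of the class the estimate of the reaction energy in free energy is its electronic reaction energy plus 18.4 kcal/mol, give or take 1.2 kcal/mol, that range's farthest reach from its median; both margins are on the correction between the two kinds of energy, neither on the level's own error. On this step the coarser rule gives -19.5 kcal/mol against -18.4 kcal/mol computed: 1.1 kcal/mol apart, inside the coarser rule's margin of 2.0 kcal/mol. With the class's median instead, -37.6 kcal/mol plus 18.4 kcal/mol makes -19.2 kcal/mol, 0.8 kcal/mol away from the computed -18.4 kcal/mol, inside the class's margin of 1.2 kcal/mol; on this step the class's rule is the closer of the two.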